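The groups around the reacting carbons are the place to begin in `CO[C:3](C)=[C:5]=O.C1C[CH:6]=[CH:8]O1>>CO[C@@:3]1(C)[C:5](=O)[C@@H:6]2CCO[C@H:8]12`. On the left stands a ketene, `CO[C:3](C)=[C:5]=O`. Its central carbon, C5, carries the carbonyl oxygen, is doubly bonded to C3 and bears no other substituent. C3 is the substituted end of the two cumulated double bonds: a methoxy group and a methyl group sit on it. The other reactant, `[CH:6]1=[CH:8]OCC1`, is a five-membered ring that contains one oxygen atom and one carbon-carbon double bond, between C6 and C8. C8 is attached directly to the ring oxygen and carries one hydrogen. C6 also carries one hydrogen and is attached to a ring methylene group, and a second methylene group leads from there back to the oxygen.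

Reading the product atom by atom shows which bonds must change. C3 is joined to C8 and C5 is joined to C6, so two bonds form, and the product contains a four-membered ring of C3, C5, C6 and C8. This new ring is a cyclobutanone, with C5 as its carbonyl carbon. C3-C5 drops to a single bond, and C6-C8 drops to a single bond. The two carbons that bear oxygen substituents, C3 and C8, end up as neighbours, while the carbonyl carbon C5 ends up next to C6. The original five-membered ring stays in place and shares the C6-C8 edge with the new ring, which gives a fused bicyclic skeleton. The methoxy and methyl groups both remain on C3, a carbon that now has no hydrogen and four other neighbours. As drawn, C3, C6 and C8 are stereocentres in the product.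

No structure was relaxed in a solvent: each number there rests on single points at the gas-phase geometries and is set against the gas phase; energies are electronic, at B3LYP-D3(BJ)/def2-SVP, the barrier counted from the complex of the two partners; 0.5 kcal/mol or less counts as about the same. For this step the calculation finds a barrier of 3.5 kcal/mol in the gas phase. In the conductor-like model acetonitrile lowers the barrier by 2.3 kcal/mol and toluene lowers it by 1.2 kcal/mol. In SMD acetonitrile lowers the barrier by 2.3 kcal/mol and toluene lowers it by 1.1 kcal/mol. Which of the two continuum models is used, the conductor-like one or SMD, moves the barrier by no more than 0.5 kcal/mol for either solvent. The charges are IAO charges. The labelled atoms are, as drawn, C3 and C5 of the ketene and C6 and C8 of the ring double bond; at them C3-C8 and C5-C6 form, C3-C5 drops to a single bond, and C6-C8 drops to a single bond. The labelled atoms bear about as much charge, whatever its sign, at the transition state as at the reactant end of the path. Of every 100 steps computed alike whose labelled atoms bear about as much charge, signs aside, at the transition state, acetonitrile in the conductor-like model lowers the barrier in 51, leaves it about the same in 33 and raises it in 16: this step is one of the 51 with the lower barrier; in SMD acetonitrile lowers this step's barrier.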